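Notes to self on this one: `c1ccc([N+:1](=[CH2:2])[O-:8])cc1.C/[CH:9]=[CH:4]/C(F)(F)F>>C[C@H:9]1[O:8][N:1](c2ccccc2)[CH2:2][C@@H:4]1C(F)(F)F`.

The forecaster's first thought was that C4 should be the electron-poor end of the alkene, with the trifluoromethyl group on it, and that C9 should be the electron-rich end, with the methyl group on it, but this is probably the wrong way round, as both groups tend to shift the pi electrons towards C4. It reasoned, mistakenly, that C2 should act as the nucleophilic end of the dipole and O8 as the electrophilic end; in a nitrone the oxygen is the nucleophilic end and the carbon the electrophilic one. The forecaster expected the trifluoromethyl group to pull the alkene's frontier orbital down, and it reasoned that donation from the dipole to the alkene would dominate. The forecaster concluded that the carbon-oxygen bond O8-C9 should be the longer of the two forming bonds at the saddle point, and that the methyl group on C9 should hold back closure at oxygen. The forecaster argued that the alkene gives up its pi bond on the way, and that this should keep a barrier in place despite the trifluoromethyl group. Both forming bonds should still be short of complete at the saddle point, and the structure should keep mostly alkene and dipole character, so the forecaster concluded that the transition state would be early.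

The step drawn here, read from left to right, is a 1,3-dipolar cycloaddition of a nitrone to an alkene.

Partner A is `[CH2:2]=[N+:1]([O-:8])c1ccccc1`, which bears N1, C2 and O8, and partner B is `C/[CH:9]=[CH:4]/C(F)(F)F`, which bears C4 and C9.

Now to the drawing. N1 carries the phenyl ring and the positive formal charge, O8 carries the negative one, and C2 is a methylene end. Two bonds form, C2-C4 and O8-C9. C2-N1 drops to a single bond, and so does C4-C9. In the product, C9 keeps the methyl group, C4 keeps the trifluoromethyl group, and the ring holds five atoms: O8, N1, C2, C4 and C9. The transition state on this path is the exo one, with methyl as the reference group.

What does the saddle point look like? The path runs in one stage, and the saddle point carries a single imaginary frequency of 338i cm-1.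

Take the carbon-carbon bond. The optimised structure has C2-C4 measuring 2.23 Å at the transition state. The forecast of 2.20 Å for C2-C4 proved 0.03 Å too short, which counts as a hit. For comparison, the path ends with C2-C4 measuring 1.55 Å at the product end of the path.

The carbon-oxygen bond comes in with O8-C9 measuring 2.13 Å at the transition state. The forecast of 2.40 Å for O8-C9 proved 0.27 Å too long. The guess that O8-C9 would be the longer of the two forming bonds did not hold: it is the shorter. Its end point is O8-C9 measuring 1.44 Å at the product end of the path.

Next, how far the bonds have come. The bond orders are of Wiberg's kind, in the IAO basis and the charges are IAO charges, at B3LYP-D3(BJ)/def2-SVP. The bond order of C2-C4 at the transition state, 0.34, and that of O8-C9, 0.32, are about the same. The bonds of the two partners stand at a C2-N1 bond order of 1.38 at the transition state, a C4-C9 bond order of 1.50 and an N1-O8 bond order of 1.21. C2-C4 has covered 35% of the way to its product bond order, and O8-C9 has covered 33% of the way to its product bond order. On average the two forming bonds stand at 34% of their change in bond order. At the transition state, C2-C4 and O8-C9 are about equally far along, and the calculation assigns a synchronicity of 0.98 at the transition state. In the motion across the saddle, C2-C4 makes up 62% of the stretching of the two forming bonds in the imaginary mode, and O8-C9 makes up 38% of the stretching of the two forming bonds in the imaginary mode. As for the position of the saddle point along the path, the blind forecast that the transition state would be early holds: the saddle point is early.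

Now the energy. What follows is electronic energy at ωB97X-D/def2-TZVP on geometries from B3LYP-D3(BJ)/def2-SVP in the gas phase, with each barrier counted from the complex of the two partners, wherever nothing else is named. Partner A enters with an electronic distortion energy of partner A of 9.6 kcal/mol at B3LYP-D3(BJ)/def2-SVP in the gas phase. Partner B enters with an electronic distortion energy of partner B of 8.6 kcal/mol at B3LYP-D3(BJ)/def2-SVP in the gas phase. Against these stands an electronic interaction energy of -19.0 kcal/mol between the two distorted partners at the transition state at B3LYP-D3(BJ)/def2-SVP in the gas phase. Across the whole path the calculation has a -32.7 kcal/mol reaction energy in electronic energy between the minima at the two ends of the path at ωB97X-D/def2-TZVP//B3LYP-D3(BJ)/def2-SVP in the gas phase.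

And the climb itself? On the geometries optimised at B3LYP-D3(BJ)/def2-SVP, the saddle point's and those of the minima on both sides, the barrier in electronic energy above the complex of the two partners in the gas phase comes to 8.9 kcal/mol at B3LYP-D3(BJ)/def2-SVP, 11.9 kcal/mol at M06-2X/6-311+G(d,p), 9.4 kcal/mol at PBE0-D3(BJ)/def2-TZVP, 13.0 kcal/mol at ωB97X-D/6-311+G(d,p) and 14.0 kcal/mol at ωB97X-D/def2-TZVP. The blind forecast of 14.5 kcal/mol for the barrier in electronic energy above the complex of the two partners at ωB97X-D/def2-TZVP//B3LYP-D3(BJ)/def2-SVP in the gas phase proved 0.5 kcal/mol too high, which counts as a hit.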